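What can be read off the drawings before any energy is known? In `c1ccc([N+:1](=[CH2:3])[O-:8])cc1` the nitrogen N1 carries a phenyl ring, a formally negative oxygen O8 and a methylene carbon C3 that bears only hydrogens. In `C1[CH:2]=[CH:4]1` the double bond C2-C4 is part of a three-membered ring. The product `c1ccc([N:1]2[CH2:3][C@H:2]3C[C@H:4]3[O:8]2)cc1` has a new five-membered ring fused to the three-membered one. C3-C2 forms and O8-C4 forms in the same step. C3-N1 drops to a single bond, and C2-C4 drops to a single bond. The reacting atoms close a ring of five atoms at the transition state, and the shape is exo.

How high should the climb be, judged from the drawings alone? The forecaster reasoned that the double bond in the small ring would be unusually reactive. It reasoned that turning the two trigonal carbons into tetrahedral ones should release much energy, so the addition should be unusually exothermic. The open methylene end of the dipole was expected to leave the approach unhindered. The forecaster thought that the phenyl group on nitrogen stabilises the dipole by conjugation, and that this would lift the barrier slightly and trim the energy released.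

Which convention must be fixed before a number means anything? Here it is: what follows is electronic energy at ωB97M-V/def2-TZVP on geometries from B3LYP-D3(BJ)/def2-SVP in the gas phase wherever nothing else is named, with each barrier counted from the separated molecules. For this saddle point the calculation gives a 2.5 kcal/mol barrier in electronic energy above the separated molecules at ωB97M-V/def2-TZVP//B3LYP-D3(BJ)/def2-SVP in the gas phase. On the barrier, the blind forecast of 8.0 kcal/mol for the barrier in electronic energy above the separated molecules at ωB97M-V/def2-TZVP//B3LYP-D3(BJ)/def2-SVP in the gas phase lies 5.5 kcal/mol over the calculated value. Across the whole step the computed change is a -63.1 kcal/mol reaction energy in electronic energy between the separate, relaxed molecules of the two sides at ωB97M-V/def2-TZVP//B3LYP-D3(BJ)/def2-SVP in the gas phase. The blind forecast of -52.0 kcal/mol for the reaction energy in electronic energy between the separate, relaxed molecules of the two sides at ωB97M-V/def2-TZVP//B3LYP-D3(BJ)/def2-SVP in the gas phase lies 11.1 kcal/mol over the calculated value.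

From where else can the count begin? The two partners form a complex, and from there the same saddle point stands at a 6.1 kcal/mol barrier in electronic energy above the complex of the two partners at ωB97M-V/def2-TZVP//B3LYP-D3(BJ)/def2-SVP in the gas phase.

What do other levels make of the same geometries? Side by side, with the saddle point and the minima on both sides kept as optimised at B3LYP-D3(BJ)/def2-SVP, the barrier in electronic energy above the separated molecules in the gas phase comes to -2.1 kcal/mol at B3LYP-D3(BJ)/def2-SVP, -2.9 kcal/mol at PBE0-D3(BJ)/def2-SVP, 3.2 kcal/mol at ωB97X-D/6-311+G(d,p), 4.1 kcal/mol at ωB97X-D/def2-TZVP and 2.5 kcal/mol at ωB97M-V/def2-TZVP. Against the level of the geometry itself, in electronic energy in the gas phase, the change from B3LYP-D3(BJ)/def2-SVP to ωB97X-D/def2-TZVP//B3LYP-D3(BJ)/def2-SVP raises the barrier, counted from the separated molecules, by 6.2 kcal/mol.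

What does a surrounding medium do? For acetonitrile, going from the gas phase to the SMD (solvation model based on density) continuum model of acetonitrile at B3LYP-D3(BJ)/def2-SVP, in electronic energy, raises the barrier, counted from the separated molecules, by 1.4 kcal/mol. For toluene, going from the gas phase to the SMD (solvation model based on density) continuum model of toluene at B3LYP-D3(BJ)/def2-SVP, in electronic energy, raises the barrier, counted from the separated molecules, by 1.3 kcal/mol.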